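`CO[c:7]1o[cH:8][cH:4][cH:3]1.c1cc(C[CH:9]=[O:6])co1`

Let us begin at the whiteboard with the ring of six reacting atoms at the saddle point, C7, C3, C4, C8, O6 and C9, and with the step that holds them: `CO[c:7]1o[cH:8][cH:4][cH:3]1.c1cc(C[CH:9]=[O:6])co1>>CO[C@@:7]12O[C@@H:8]([CH:4]=[CH:3]1)[O:6][C@@H:9]2Cc1ccoc1`.

On the left we have a furan with a methoxy group on C7. Its ring oxygen joins C7 to C8, and C3 and C4 complete that ring. The partner is an aldehyde, with C9 doubly bonded to O6 and a methylene group linking C9 to a second furan ring. As drawn, from left to right, this step is a hetero-Diels-Alder reaction of a diene with a heterodienophile.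

Now we read the drawing bond by bond. Two bonds form: C7-C9 and C8-O6. C9-O6 drops to a single bond. C7-C3 and C4-C8 each drop to a single bond, and C3-C4 rises to a double bond. On the right, the old furan oxygen bridges C7 and C8, the methoxy group still stands on C7, and the methylene group with its furan ring still stands on C9. The transition state between the two sides is exo.

The saddle point and the minima on both sides were optimised at B3LYP-D3(BJ)/def2-SVP, and each of the other levels we use is a single point on those geometries. How high does this saddle point stand? How far does that number differ from level to level? And where does the product stand?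

Unless something else is named, barriers are counted from the separated molecules and given in electronic energy, in the gas phase, at B3LYP-D3(BJ)/def2-SVP. We write the shifts on the board first, and then the barriers.

We change the basis set first, and going from B3LYP-D3(BJ)/def2-SVP to B3LYP-D3(BJ)/6-31G(d)//B3LYP-D3(BJ)/def2-SVP, in electronic energy in the gas phase, lowers the barrier, counted from the separated molecules, by 1.5 kcal/mol. Next we change the functional alone, and going from B3LYP-D3(BJ)/def2-SVP to PBE0-D3(BJ)/def2-SVP//B3LYP-D3(BJ)/def2-SVP, in electronic energy in the gas phase, lowers the barrier, counted from the separated molecules, by 2.9 kcal/mol. Our third single point changes functional and basis set at once, and going from B3LYP-D3(BJ)/def2-SVP to ωB97X-D/def2-TZVP//B3LYP-D3(BJ)/def2-SVP, in electronic energy in the gas phase, raises the barrier, counted from the separated molecules, by 6.1 kcal/mol.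

Now the barriers themselves, in the same order of levels. The barrier in electronic energy above the separated molecules in the gas phase, always with the saddle point and the minima on both sides as optimised at B3LYP-D3(BJ)/def2-SVP, comes to 22.4 kcal/mol at B3LYP-D3(BJ)/def2-SVP, 20.9 kcal/mol at B3LYP-D3(BJ)/6-31G(d), 19.5 kcal/mol at PBE0-D3(BJ)/def2-SVP and 28.5 kcal/mol at ωB97X-D/def2-TZVP.

Now the reaction energies for forming `CO[C@@]12C=C[C@@H](O[C@@H]1Cc1ccoc1)O2`, level by level. We start with a reaction energy of 2.1 kcal/mol at B3LYP-D3(BJ)/def2-SVP in the gas phase, in electronic energy, between the separate, relaxed molecules of the two sides. Beside it we write a reaction energy of -0.1 kcal/mol at B3LYP-D3(BJ)/6-31G(d)//B3LYP-D3(BJ)/def2-SVP in the gas phase, in electronic energy, between the separate, relaxed molecules of the two sides. Next comes a reaction energy of -5.1 kcal/mol at PBE0-D3(BJ)/def2-SVP//B3LYP-D3(BJ)/def2-SVP in the gas phase, in electronic energy, between the separate, relaxed molecules of the two sides. The board closes with a reaction energy of 2.6 kcal/mol at ωB97X-D/def2-TZVP//B3LYP-D3(BJ)/def2-SVP in the gas phase, in electronic energy, between the separate, relaxed molecules of the two sides. Outside that comparison, ωB97M-V/def2-TZVP, which benchmarks usually find more accurate, gives this step a barrier of 24.9 kcal/mol and a reaction energy of -2.3 kcal/mol on the same geometries. In electronic energy the step is therefore downhill, not uphill.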